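`[H]/N=[C:1](/[NH:9]C(C)N)[CH3:3]`

Ring of the reacting atoms at the saddle point: four atoms, the carbons C1 and C3, the nitrogen N9 and the hydrogen H9, in the step `[H]/N=[C:1](/[NH:9]C(C)N)[CH3:3]>>CC(N)[N:9]=[C:1]=N.[CH4:3]`. The steps classed with this one are steps that start from one molecule, taken from two public data sets and computed anew; they share one pattern of bonds with it: a carbon-hydrogen bond forms, a carbon-carbon bond breaks, a hydrogen-nitrogen bond breaks and a carbon-nitrogen single bond becomes a double bond. Membership goes by the changing bonds and by which of them share an atom, not by what else the molecule bears; the largest member has 9 non-hydrogen atoms. The reactant is one open-chain amidine with seven non-hydrogen atoms. Its amidine carbon C1 bears three groups: a methyl group, whose carbon is C3; an imine nitrogen carrying one hydrogen; and N9, joined to C1 by a single bond as drawn. N9 carries H9 and a side chain. That chain starts at a carbon bearing one hydrogen, a methyl group and a primary amino group. Keep the two methyl groups apart: the one on C1 is the one that reacts. C3 begins with three hydrogens and its bond to C1, and H9 begins on N9. In this step, C3-C1 breaks and N9-H9 breaks. C3-H9 forms, and N9-C1 rises to a double bond. Two molecules come out. One is methane, where C3 now bears four hydrogens, the former H9 among them. The other is a carbodiimide: C1 now bears two nitrogens, each by a double bond, and N9 bears the side chain alone. Both barriers count from the minimum at the reactant end of the path, at B3LYP-D3(BJ)/def2-SVP in the gas phase, with geometries and harmonic frequencies of that level; in this class one molecule passes through the saddle point. At absolute zero the vibrations still hold energy, the zero-point energy; its change up to the saddle point corrects the electronic barrier. This step's barrier goes from 95.6 kcal/mol in electronic energy to 88.0 kcal/mol with zero-point energy: by -7.6 kcal/mol. Over 163 counted steps of the class: a median correction of -5.1 kcal/mol, -6.6 kcal/mol to -3.5 kcal/mol for four in five; this step's correction lies under that range. An estimate for a further step of the class: its electronic barrier with 5.1 kcal/mol taken off, give or take 1.6 kcal/mol; at least four counted steps in five bear that out. Checked on this step itself: 90.5 kcal/mol from the rule, 88.0 kcal/mol from the calculation, a distance of 2.5 kcal/mol, outside the margin.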